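Which bonds change when this pyridine meets this dioxirane, and how high is the barrier? Start with the drawing: `C[Si](C)(C)Oc1cc[n:7]cc1.[CH2:9]1[O:4][O:8]1>>C[Si](C)(C)Oc1cc[n+:7]([O-:4])cc1.[CH2:9]=[O:8]`. As drawn, from left to right, this step is an oxidation of a pyridine at nitrogen to its N-oxide by a dioxirane. The reacting atom of the pyridine is the ring nitrogen N7, which carries no group beyond the ring and no charge; its two neighbours are ring carbons that each bear one hydrogen. On the ring carbon opposite N7 stands a trimethylsilyloxy group, an oxygen that links the ring to a silicon with three methyl groups. The dioxirane is a three-membered ring of C9, O4 and O8. C9 is a methylene carbon bearing two hydrogens, and O4 and O8 carry nothing beyond the ring, each joined to C9 and to the other oxygen. Between the labelled atoms, N7-O4 forms, while O4-O8 and O4-C9 break. The new N-oxide has a formal positive charge on N7 and a formal negative charge on O4, which is bonded to N7 alone. The other product is formaldehyde, in which O8-C9 rises to a double bond.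

In the steps of this class two molecules meet at the saddle point; either barrier is a height above the separated molecules; energies, harmonic frequencies and geometries are from B3LYP-D3(BJ)/def2-SVP, each gas ideal, 1 atm, 298.15 K. The Gibbs free energy of activation is the electronic barrier plus the changes in zero-point energy and thermal enthalpy, plus the entropy term, which is minus the temperature times the change in entropy. The correction of +10.4 kcal/mol carries this step's electronic barrier, 8.0 kcal/mol, to the barrier in free energy, 18.4 kcal/mol. By itself the entropy term is +10.4 kcal/mol: two molecules that moved freely are one unit at the saddle point, and that motion is now vibration. Over 33 counted steps of the class: a median correction of +11.9 kcal/mol, +9.9 kcal/mol to +12.5 kcal/mol for four in five; this step's correction lies inside that range. On a further step of the class add 11.9 kcal/mol to the electronic barrier and keep a margin of 2.0 kcal/mol: that held in at least four of five counted steps. Tried on this step: 8.0 kcal/mol and 11.9 kcal/mol add up to 19.9 kcal/mol; the calculation gives 18.4 kcal/mol: 1.5 kcal/mol off, inside the margin.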